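The 2-furyl member: `C[Se@:2](=[O:5])[CH2:4][CH2:1]c1ccco1>>C[Se:2][OH:5].c1coc([CH:1]=[CH2:4])c1`. The acetamido member: `CC(=O)N[CH2:1][CH2:4][Se@@:2](C)=[O:5]>>CC(=O)N[CH:1]=[CH2:4].C[Se:2][OH:5]`. The two reactions shown share their class: either one, taken from left to right as drawn, is a selenoxide syn elimination.

Both reactions have the same reacting atoms on the left-hand side, all in one molecule: C1 is bonded to H1 and to C4, C4 is bonded to Se2, and Se2 is bonded to O5 and carries a methyl group. The right-hand side of each holds two molecules. One of them is the same in both members: Se2 with its methyl group, bonded to O5, which now bears the former H1. The other is an alkene built on C1 and C4. H1-O5 forms, H1-C1 breaks and C4-Se2 breaks; C1-C4 rises to a double bond, and Se2-O5 drops to a single bond. The one group that is changed stands on C1. In the 2-furyl member it is a furan ring, bonded to C1 through the ring carbon next to the ring oxygen; in the acetamido member it is an acetamido group, bonded to C1 through its nitrogen. On the left-hand side the group therefore sits on an atom whose bonds change, next to C4 and separated from Se2 by C4. On the right-hand side it sits on the same atom, now a carbon of the alkene double bond, in the molecule that has lost Se2.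

For both members the reaction energy is taken between the separate, relaxed molecules of the two sides, right-hand side less left-hand side; the structures of reactants and products were optimised once, at B3LYP-D3(BJ)/def2-SVP, and both levels use them; what is compared throughout is the electronic reaction energy in the gas phase; which member has the lower, that is the more negative, reaction energy is said only for differences above 1.0 kcal/mol. The 2-furyl member's reaction energy at B3LYP-D3(BJ)/def2-SVP amounts to -2.7 kcal/mol, the acetamido member's to 0.1 kcal/mol; the two differ by 2.8 kcal/mol, with the 2-furyl member the lower. For the reaction energy at B3LYP-D3(BJ)/def2-TZVP the calculation returns -2.1 kcal/mol for the 2-furyl member and -0.1 kcal/mol for the acetamido member; the difference comes to 2.0 kcal/mol, and the lower value belongs to the 2-furyl member. The difference, the acetamido member's reaction energy less the 2-furyl member's, is itself a reaction energy: that of a formal exchange, the acetamido member's reaction run forwards and the 2-furyl member's run backwards. Between B3LYP-D3(BJ)/def2-SVP and B3LYP-D3(BJ)/def2-TZVP the shifts in reaction energy are +0.6 kcal/mol for the 2-furyl member, -0.2 kcal/mol for the acetamido member; that takes the difference from +2.8 kcal/mol to +2.0 kcal/mol: a change of 0.8 kcal/mol. Within the class (62 counted pairs from 64 reactions), the median shift of a reaction energy is 0.4 kcal/mol in size, the median change of a difference 0.3 kcal/mol; eight in ten differences change by 0.8 kcal/mol or less; a lower member can be named at B3LYP-D3(BJ)/def2-SVP in 46 pairs: at B3LYP-D3(BJ)/def2-TZVP the same member is lower in 43, the other in none, and the call is too close in 3; this pair was itself counted. In the case of one more pair from this class, carry the difference at B3LYP-D3(BJ)/def2-SVP over unchanged; eight times out of ten the difference at B3LYP-D3(BJ)/def2-TZVP lies within 0.8 kcal/mol of that; the ranking is kept in 43 of 46 ranked pairs; the 0.3 kcal/mol of a difference compares with 0.4 kcal/mol for a reaction energy on its own: larger, though not double; agreement between the two settings is counted; the accuracy of either level is a separate matter. For this pair the rule is off by 0.8 kcal/mol, a miss within the 0.8 kcal/mol that covers eight pairs in ten; and the 2-furyl member keeps the lower reaction energy from B3LYP-D3(BJ)/def2-SVP to B3LYP-D3(BJ)/def2-TZVP.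

How often such an estimate holds was counted on some computed cases of the class; for further cases it may hold less often.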